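`C=CC[N+:7](=[CH2:4])[O-:1].CCO[C:6](C)=[CH2:2]`

We have two bonds to make, C4-C6 and O1-C2, in the step on the board: `C=CC[N+:7](=[CH2:4])[O-:1].CCO[C:6](C)=[CH2:2]>>C=CC[N:7]1[CH2:4][C@@:6](C)(OCC)[CH2:2][O:1]1`. C4-N7 drops to a single bond, and C6-C2 drops to a single bond. C6 carries the methyl group and the ethoxy group, C2 is a bare methylene end, C4 is a methylene end bonded to N7, and O1 sits on N7 as well. The allyl group on N7 rides along on both sides of the arrow. Join C4 to C6 and O1 to C2, and a ring of five atoms closes: N7, C4, C6, C2, O1. The step drawn here, read from left to right, is a 1,3-dipolar cycloaddition of a nitrone to an alkene.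

Now we look for the saddle point between these two ends. It and the minima on both sides are optimised at B3LYP-D3(BJ)/def2-SVP in the gas phase. At that saddle point the reacting atoms form a ring of five atoms, and the shape is exo. Every other level on our board is a single point on those geometries. How high is the barrier at each level? How far does the number differ from one level to the next, and what does the dispersion term contribute? The level is B3LYP-D3(BJ)/def2-SVP in the gas phase, the energies are given in electronic energy and a barrier is counted from the separated molecules, unless something else is named.

We take the shifts ahead of the barriers, one level at a time. For the entry at the top of our column, from B3LYP-D3(BJ)/def2-SVP to B3LYP/6-31G(d)//B3LYP-D3(BJ)/def2-SVP the barrier, counted from the separated molecules, rises by 9.2 kcal/mol; both barriers are in electronic energy in the gas phase. Then comes the dispersion term itself: at B3LYP-D3(BJ)/def2-SVP, in electronic energy, the D3(BJ) dispersion term lowers the barrier, counted from the separated molecules, by 10.1 kcal/mol. Next on the board, from B3LYP-D3(BJ)/def2-SVP to M06-2X/def2-TZVP//B3LYP-D3(BJ)/def2-SVP the barrier, counted from the separated molecules, rises by 6.7 kcal/mol; both barriers are in electronic energy in the gas phase. A further name stands in the column, and here from B3LYP-D3(BJ)/def2-SVP to ωB97M-V/def2-TZVP//B3LYP-D3(BJ)/def2-SVP the barrier, counted from the separated molecules, rises by 5.8 kcal/mol; both barriers are in electronic energy in the gas phase. Last on the board, from B3LYP-D3(BJ)/def2-SVP to ωB97X-D/6-311+G(d,p)//B3LYP-D3(BJ)/def2-SVP the barrier, counted from the separated molecules, rises by 5.3 kcal/mol; both barriers are in electronic energy in the gas phase.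

Now the barriers themselves, in the same order of levels. With the saddle point and the minima on both sides kept as optimised at B3LYP-D3(BJ)/def2-SVP, the barrier in electronic energy above the separated molecules in the gas phase comes to 16.2 kcal/mol at B3LYP-D3(BJ)/def2-SVP, 25.4 kcal/mol at B3LYP/6-31G(d), 26.3 kcal/mol at B3LYP/def2-SVP, 22.9 kcal/mol at M06-2X/def2-TZVP, 22.0 kcal/mol at ωB97M-V/def2-TZVP and 21.5 kcal/mol at ωB97X-D/6-311+G(d,p).

There remains the other end of the step, the closed ring with its allyl group on N7, set against the two separate molecules. What energy separates the two sides at each level? We write it in the same order again. The geometry's own level comes with a reaction energy that comes to -24.3 kcal/mol in electronic energy between the separate, relaxed molecules of the two sides at B3LYP-D3(BJ)/def2-SVP in the gas phase. The next line holds a reaction energy that comes to -18.9 kcal/mol in electronic energy between the separate, relaxed molecules of the two sides at B3LYP/6-31G(d)//B3LYP-D3(BJ)/def2-SVP in the gas phase. Then we write a reaction energy that comes to -16.3 kcal/mol in electronic energy between the separate, relaxed molecules of the two sides at B3LYP/def2-SVP//B3LYP-D3(BJ)/def2-SVP in the gas phase. The line after that carries a reaction energy that comes to -26.7 kcal/mol in electronic energy between the separate, relaxed molecules of the two sides at M06-2X/def2-TZVP//B3LYP-D3(BJ)/def2-SVP in the gas phase. Beside it goes a reaction energy that comes to -28.3 kcal/mol in electronic energy between the separate, relaxed molecules of the two sides at ωB97M-V/def2-TZVP//B3LYP-D3(BJ)/def2-SVP in the gas phase. And the column closes with a reaction energy that comes to -26.6 kcal/mol in electronic energy between the separate, relaxed molecules of the two sides at ωB97X-D/6-311+G(d,p)//B3LYP-D3(BJ)/def2-SVP in the gas phase. Endo and exo go by the alkene's methyl group here, and not by its ether group.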